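I start with the bonds in `N#Cc1cccc([C:2]2=[CH:1][C@H:8]3CC[C@@H:9]2[C:3]3=[O:6])c1>>N#Cc1cccc([C:2]2=[CH:9]CC[CH:8]=[CH:1]2)c1.[C-:3]#[O+:6]`: C8-C3 and C9-C3 break. No new bond joins two atoms that were apart. I check the skeleton next. C3 is the carbonyl carbon, double-bonded to O6, and it bridges C8 and C9. Take the bridge away and a ring of six carbons stays: C1, C2, C9, two methylene carbons and C8. C2 carries the aryl ring with its cyano group, and that substituent stays where it is. C3 leaves with O6 as carbon monoxide. Now the drawn double bonds. C3-O6 rises to a triple bond. C8-C1 rises to a double bond. C2-C9 rises to a double bond. C1-C2 drops to a single bond. That gives me the ring of the product, with its two double bonds sharing C1-C2.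

The step drawn here, read from left to right, is a cheletropic loss of carbon monoxide from a cyclic ketone to a diene.

The saddle point and the minima on both sides were optimised at B3LYP-D3(BJ)/def2-SVP in gas phase. Every other level here is a single point on those structures. Two questions are open. How high is this saddle point at each level? And what does each level say about the separated products?

I need an energy convention now: unless something else is named, an energy here is an electronic energy at B3LYP-D3(BJ)/def2-SVP in the gas phase, and a barrier is counted from the reactant at its lowest located minimum. I begin at the level of the geometry, with a 34.4 kcal/mol barrier in electronic energy above the reactant at its lowest located minimum at B3LYP-D3(BJ)/def2-SVP in the gas phase. I keep the functional and change the basis set, and I get a 33.0 kcal/mol barrier in electronic energy above the reactant at its lowest located minimum at B3LYP-D3(BJ)/6-31G(d)//B3LYP-D3(BJ)/def2-SVP in the gas phase. Changing functional and basis set brings a 35.0 kcal/mol barrier in electronic energy above the reactant at its lowest located minimum at M06-2X/6-311+G(d,p)//B3LYP-D3(BJ)/def2-SVP in the gas phase. The remaining single point brings a 38.5 kcal/mol barrier in electronic energy above the reactant at its lowest located minimum at PBE0-D3(BJ)/def2-TZVP//B3LYP-D3(BJ)/def2-SVP in the gas phase.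

Now I turn to the products, carbon monoxide and the diene, taking the levels in the same order. I begin with a reaction energy in electronic energy between the separate, relaxed molecules of the two sides at B3LYP-D3(BJ)/def2-SVP in the gas phase that comes to 11.4 kcal/mol. The next entry is a reaction energy in electronic energy between the separate, relaxed molecules of the two sides at B3LYP-D3(BJ)/6-31G(d)//B3LYP-D3(BJ)/def2-SVP in the gas phase that comes to 11.5 kcal/mol. Then comes a reaction energy in electronic energy between the separate, relaxed molecules of the two sides at M06-2X/6-311+G(d,p)//B3LYP-D3(BJ)/def2-SVP in the gas phase that comes to 6.9 kcal/mol. I close this list with a reaction energy in electronic energy between the separate, relaxed molecules of the two sides at PBE0-D3(BJ)/def2-TZVP//B3LYP-D3(BJ)/def2-SVP in the gas phase that comes to 17.5 kcal/mol.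

Back to the barrier, one single point at a time. I commit to the same order again.

Set against B3LYP-D3(BJ)/def2-SVP, B3LYP-D3(BJ)/6-31G(d)//B3LYP-D3(BJ)/def2-SVP lowers the barrier, counted from the reactant at its lowest located minimum, by 1.4 kcal/mol, both in electronic energy in the gas phase.

Next I take the second single point: set against B3LYP-D3(BJ)/def2-SVP, M06-2X/6-311+G(d,p)//B3LYP-D3(BJ)/def2-SVP moves the barrier, counted from the reactant at its lowest located minimum, by 0.6 kcal/mol, which counts as about the same, both in electronic energy in the gas phase.

One single point remains: set against B3LYP-D3(BJ)/def2-SVP, PBE0-D3(BJ)/def2-TZVP//B3LYP-D3(BJ)/def2-SVP raises the barrier, counted from the reactant at its lowest located minimum, by 4.2 kcal/mol, both in electronic energy in the gas phase.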